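`CC(N)([C:7](C)=[O:5])[CH2:4][OH:8]`

Take the ring of six reacting atoms at the saddle point of this step, C4, H4, C7, O5, H8 and O8, and you have the whole drawing in view: `CC(N)([C:7](C)=[O:5])[CH2:4][OH:8]>>CC(N)([CH:7](C)[OH:5])[CH:4]=[O:8]`. The class of this step gathers steps that start from one molecule, drawn from two public data sets and recomputed at one level, in each of which, as here, a carbon-hydrogen bond forms, a hydrogen-oxygen bond forms, a carbon-hydrogen bond breaks, a hydrogen-oxygen bond breaks, a carbon-oxygen single bond becomes a double bond and a carbon-oxygen double bond becomes a single bond. The class takes in which changing bonds share an atom and leaves out all else in a structure; in size the members go up to 10 non-hydrogen atoms. What is the starting molecule? You have a central carbon with four different groups on it: a methyl group, an amino group, an acetyl group and a hydroxymethyl group. C7 is the ketone carbon of the acetyl group: it bears a methyl group and the double bond to O5. C4 is the carbon of the hydroxymethyl group: it bears H4, one further hydrogen and O8, and O8 bears H8. The central carbon stands between C4 and C7. Which bonds change? On the carbon side, C4-H4 breaks and C7-H4 forms. On the oxygen side, O8-H8 breaks and O5-H8 forms. C4-O8 rises to a double bond, and C7-O5 drops to a single bond. What do you have in the product? C4 is now an aldehyde carbon, with one hydrogen and the double bond to O8, and C7 is a secondary alcohol carbon, with the former H4 and the hydroxyl group of O5. The two barriers told here count from the minimum at the reactant end of the path; in this class one molecule passes through the saddle point; all at B3LYP-D3(BJ)/def2-SVP in the gas phase, the geometries and harmonic frequencies too. At absolute zero the vibrations still hold energy, the zero-point energy; its change up to the saddle point corrects the electronic barrier. A correction of -4.7 kcal/mol leads from this step's barrier of 53.9 kcal/mol in electronic energy to 49.2 kcal/mol with zero-point energy. Four in five of 76 counted steps of the class show a correction from -5.1 kcal/mol to -3.3 kcal/mol, median -4.2 kcal/mol; this step's correction lies inside that range. With only the electronic barrier of a further step in hand: take off 4.2 kcal/mol, keep 0.9 kcal/mol as margin; at least four of five counted steps lay inside. The rule's answer for this step is 49.7 kcal/mol, the calculated barrier 49.2 kcal/mol; they part by 0.5 kcal/mol: inside the margin.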